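The bonds to make and to break are where you begin, and you read them off this drawing: `C/[CH:3]=[CH:9]/[CH:2]=[CH:5]/Cl.Fc1c(F)c(F)c(C[CH:4]=[O:1])c(F)c1F>>C[C@@H:3]1[CH:9]=[CH:2][C@H:5](Cl)[O:1][C@@H:4]1Cc1c(F)c(F)c(F)c(F)c1F`. Which bonds are new? Two bonds form, C3-C4 and C5-O1. What happens to the bonds already there? In the aldehyde, C4-O1 drops to a single bond. In the chain, C3-C9 drops to a single bond, C2-C5 drops to a single bond, and C9-C2 rises to a double bond. No pair of atoms loses its bond altogether. As drawn, from left to right, this step is a hetero-Diels-Alder reaction of a diene with a heterodienophile.

Now go round the atoms. C3 carries the methyl group, C5 carries the chlorine, and C4 carries the methylene linked to the pentafluorophenyl ring. In the product, C3, C9, C2, C5, O1 and C4 close a six-membered ring, with O1 between C5 and C4. At the saddle point the reacting atoms form a ring of six atoms, and the shape is endo. Where does that saddle point come from? It and the minima on both sides were optimised at B3LYP-D3(BJ)/def2-SVP, and every other level you meet here is a single point on those geometries. You now have questions to put to the calculation. What does each change of level do to the barrier? How high does the barrier stand at each level? What becomes of the reaction energy?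

Here the level is B3LYP-D3(BJ)/def2-SVP in the gas phase, energies are told in electronic energy and a barrier is measured from the separated molecules, save where something else is named. Take the shifts before the barriers, one level at a time. Begin with the first single point: in electronic energy in the gas phase, the change from B3LYP-D3(BJ)/def2-SVP to M06-2X/6-311+G(d,p)//B3LYP-D3(BJ)/def2-SVP raises the barrier, counted from the separated molecules, by 4.3 kcal/mol. Now a second single point, with another functional and another basis set: in electronic energy in the gas phase, the change from B3LYP-D3(BJ)/def2-SVP to PBE0-D3(BJ)/def2-TZVP//B3LYP-D3(BJ)/def2-SVP raises the barrier, counted from the separated molecules, by 3.2 kcal/mol. A third single point keeps the basis set of the geometry's level: in electronic energy in the gas phase, the change from B3LYP-D3(BJ)/def2-SVP to ωB97X-D/def2-SVP//B3LYP-D3(BJ)/def2-SVP raises the barrier, counted from the separated molecules, by 3.6 kcal/mol. The fourth changes the basis set of that third level: in electronic energy in the gas phase, the change from B3LYP-D3(BJ)/def2-SVP to ωB97X-D/def2-TZVP//B3LYP-D3(BJ)/def2-SVP raises the barrier, counted from the separated molecules, by 8.9 kcal/mol.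

With the shifts in hand, how high is the barrier at each level? Level after level on the same structures (the saddle point and the minima on both sides, from B3LYP-D3(BJ)/def2-SVP), the barrier in electronic energy above the separated molecules in the gas phase reads 15.9 kcal/mol at B3LYP-D3(BJ)/def2-SVP, 20.2 kcal/mol at M06-2X/6-311+G(d,p), 19.1 kcal/mol at PBE0-D3(BJ)/def2-TZVP, 19.5 kcal/mol at ωB97X-D/def2-SVP and 24.8 kcal/mol at ωB97X-D/def2-TZVP.

And how much energy does the step set free? Start from the geometry's own level, which gives a reaction energy of -28.1 kcal/mol between the separate, relaxed molecules of the two sides, in electronic energy at B3LYP-D3(BJ)/def2-SVP in the gas phase. Next in the order comes a reaction energy of -30.2 kcal/mol between the separate, relaxed molecules of the two sides, in electronic energy at M06-2X/6-311+G(d,p)//B3LYP-D3(BJ)/def2-SVP in the gas phase. Then there is a reaction energy of -28.1 kcal/mol between the separate, relaxed molecules of the two sides, in electronic energy at PBE0-D3(BJ)/def2-TZVP//B3LYP-D3(BJ)/def2-SVP in the gas phase. For the third single point, the calculation has a reaction energy of -32.5 kcal/mol between the separate, relaxed molecules of the two sides, in electronic energy at ωB97X-D/def2-SVP//B3LYP-D3(BJ)/def2-SVP in the gas phase. The last single point ends the series with a reaction energy of -24.7 kcal/mol between the separate, relaxed molecules of the two sides, in electronic energy at ωB97X-D/def2-TZVP//B3LYP-D3(BJ)/def2-SVP in the gas phase.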